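In `CO/[C:1]([CH:4]=[CH2:6])=[CH:3]\COC/[CH:7]=[CH:5]/OC>>CO[C:1]1=[CH:4][CH2:6][C@@H:5](OC)[C@@H:7]2COC[C@@H:3]12`, a methoxy group sits on C1 and another on C5. C1 also bears the vinyl unit C4 and C6, and its remaining double bond runs to C3. C3 and C7 are joined by a tether of three atoms: methylene, oxygen, methylene. The drawn product holds a six-membered carbon ring fused to a five-membered ring that contains the tether oxygen. C6-C5 and C3-C7 are the two new bonds. C4-C1 rises to a double bond, while C6-C4, C1-C3 and C5-C7 each drop to a single bond.

As drawn, from left to right, this step is an intramolecular Diels-Alder reaction.

The forecaster reasoned that the methoxy diene and the enol ether partner were both electron-rich. Neither kind of electron demand should be well served, and the barrier should sit above that of an activated case. The short tether was expected to force an awkward angle of approach at C3. The forecaster judged a trans fusion to be costlier than the compact alternative. Trading two pi bonds for two sigma bonds should release a great deal of energy. The forecaster thought that lost conjugation and the fused framework would offset part of that gain.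

What follows is electronic energy at ωB97M-V/def2-TZVP on geometries from B3LYP-D3(BJ)/def2-SVP in the gas phase wherever nothing else is named, with each barrier counted from the reactant at its lowest located minimum. For the height of the saddle point, the calculation finds a barrier in electronic energy above the reactant at its lowest located minimum at ωB97M-V/def2-TZVP//B3LYP-D3(BJ)/def2-SVP in the gas phase that comes to 34.0 kcal/mol. The blind forecast of 27.0 kcal/mol for the barrier in electronic energy above the reactant at its lowest located minimum at ωB97M-V/def2-TZVP//B3LYP-D3(BJ)/def2-SVP in the gas phase was 7.0 kcal/mol too low.

The next kind of energy brings in the zero-point term. Going from electronic energy to electronic energy with zero-point energy at B3LYP-D3(BJ)/def2-SVP in the gas phase moves the barrier, counted from the reactant at its lowest located minimum, by 0.1 kcal/mol, which counts as about the same. With that term included, the step has a barrier in electronic energy with zero-point energy above the reactant at its lowest located minimum at ωB97M-V/def2-TZVP//B3LYP-D3(BJ)/def2-SVP in the gas phase that comes to 34.0 kcal/mol. The enthalpy entry is a barrier in enthalpy above the reactant at its lowest located minimum at ωB97M-V/def2-TZVP//B3LYP-D3(BJ)/def2-SVP in the gas phase that comes to 32.9 kcal/mol.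

The free energy of activation is the free-energy difference between the saddle point and the starting state, and it is the quantity that enters a rate expression. The harmonic treatment yields a barrier in free energy (harmonic, 1 atm) above the reactant at its lowest located minimum at ωB97M-V/def2-TZVP//B3LYP-D3(BJ)/def2-SVP in the gas phase that comes to 37.0 kcal/mol. Here, going from electronic energy to free energy (harmonic, 1 atm) at B3LYP-D3(BJ)/def2-SVP in the gas phase raises the barrier, counted from the reactant at its lowest located minimum, by 3.0 kcal/mol. With low modes after Grimme, the step shows a barrier in free energy (low modes after Grimme, 1 atm) above the reactant at its lowest located minimum at ωB97M-V/def2-TZVP//B3LYP-D3(BJ)/def2-SVP in the gas phase that comes to 35.8 kcal/mol. On that treatment, going from electronic energy to free energy (low modes after Grimme, 1 atm) at B3LYP-D3(BJ)/def2-SVP in the gas phase raises the barrier, counted from the reactant at its lowest located minimum, by 1.8 kcal/mol. For the other standard state, the calculation has a barrier in free energy (harmonic, 1 M) above the reactant at its lowest located minimum at ωB97M-V/def2-TZVP//B3LYP-D3(BJ)/def2-SVP in the gas phase that comes to 37.0 kcal/mol and a barrier in free energy (low modes after Grimme, 1 M) above the reactant at its lowest located minimum at ωB97M-V/def2-TZVP//B3LYP-D3(BJ)/def2-SVP in the gas phase that comes to 35.8 kcal/mol.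

The starting point of the count is a choice of its own. The path itself begins at a minimum distinct from the reactant's lowest one. A count from that point yields a barrier in electronic energy above the minimum at the reactant end of the path at ωB97M-V/def2-TZVP//B3LYP-D3(BJ)/def2-SVP in the gas phase that comes to 33.4 kcal/mol.

Where the step leads is the remaining question. On the overall energy change, the blind forecast of -30.0 kcal/mol for the reaction energy in electronic energy between the separate, relaxed molecules of the two sides at ωB97M-V/def2-TZVP//B3LYP-D3(BJ)/def2-SVP in the gas phase was 7.5 kcal/mol too high. The step has a -37.5 kcal/mol reaction energy in electronic energy between the separate, relaxed molecules of the two sides at ωB97M-V/def2-TZVP//B3LYP-D3(BJ)/def2-SVP in the gas phase. The path gives a -32.0 kcal/mol reaction energy in electronic energy between the minima at the two ends of the path at B3LYP-D3(BJ)/def2-SVP in the gas phase. The calculation shows a -36.1 kcal/mol reaction energy in electronic energy between the minima at the two ends of the path at ωB97M-V/def2-TZVP//B3LYP-D3(BJ)/def2-SVP in the gas phase.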